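How high is the barrier to turning this amide? Here is the molecule: `[O:7]=[C:1](OCC)[C:4]([NH:2][c:6]1scc(-c2c(cc(OC)cc2)O)[n:8]1)=[O:3]`. The moving part is C4-N2, joining C4, which also carries O3 and the ester carbon C1, to N2, which also carries H2 and C6. The step is a turn around the carbon-nitrogen bond of an N-aryl amide. C6 sits in a thiazole ring between the sulfur and N8, that ring bears a benzene ring with hydroxy and methoxy groups, and C1 carries O7 and an ethoxy group. The source of both geometries and energies is the neural network potential OrbMol v2.

The forecaster saw the drawing, the type of step and a note on the start, and no number. It read the start as a well-stabilised amide, held flat by a weak contact from H2 to the ester oxygen O7 and an attractive touch between the ring sulfur and O3, and it counted the barrier from a deep minimum. It reasoned that the neighbouring ester, by pulling electrons from C4, made that carbonyl hungrier for the nitrogen lone pair and pushed the barrier up. Against this it set the thiazole, whose electron-poor carbon C6 competed for the same lone pair and took it up fully once the twist released it from C4, which brought the barrier down below that of a simple alkyl amide. With the flat-state contacts also lost on twisting, it judged that these influences roughly balanced and settled on a middling barrier. For the saddle point it pictured C4-N2 losing its partial double bond and stretching toward a single bond to a pyramidalising nitrogen, held a little short of the longest values by the pull of the ring.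

Counting starts at the starting form, with gas-phase electronic energy. The calculation returns a climb of 13.1 kcal/mol to the saddle point. The barrier belongs to a single initial conformer. For the barrier the forecast came to 16.5 kcal/mol, 3.4 kcal/mol too high. The end minus the start comes to 0.9 kcal/mol, and the two count as level. At the outset C6 stands on the side of O3, and at the finish H2 does. The dihedral angle O3-C4-N2-H2 passes from about 180° through 126° at the top to about 5°. The torsion O3-C4-N2-C6 passes from about 0° at the outset to -108° at the top and to about -165° at the finish. At the top both groups on N2 lean away from O3, one on each face of the carbonyl plane. At the outset C4-N2 is 1.37 Å, at the top 1.44 Å, at the finish 1.38 Å. For the axis at the saddle point the guess, 1.44 Å, equals what was computed. The sum of the three bond angles at N2 is 360° at the outset, about 335° at the top and 359° at the finish. At the top C4-O3 reads 1.19 Å; it is 1.20 Å at the outset and 1.20 Å at the finish. The contact H2···O7 goes from 2.1 Å through 2.5 Å at the top to 3.9 Å. A turn about C1-C4 comes with the motion. OrbMol v2 approximates ωB97M-V in def2-TZVPD. The departure from flat about N2-C6 moves from about 0° at the outset to about 10° at the top and to about 35° at the finish. Just one of the two paths over the top was followed.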